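Question: for the hydrogen shift `C[C:3]1=[CH:4][NH:2][C:9](=O)[CH2:6]1>>C[C@@H:3]1[CH:4]=[NH+:2][C:9]([O-])=[CH:6]1`, how much does the barrier depend on the level at which it is evaluated?

Answer. Start with the drawn structures. The reactant `C[C:3]1=[CH:4][NH:2][C:9](=O)[CH2:6]1` is a five-membered ring in which N2 carries a hydrogen and stands between C4 and the carbonyl carbon C9. C6 is a methylene carbon, flanked by C9 on one side and by C3 on the other. C3 bears the methyl group and is drawn with a double bond to C4. H6 is one of the two hydrogens on C6.

In the product `C[C@@H:3]1[CH:4]=[NH+:2][C:9]([O-])=[CH:6]1`, the former H6 stands on C3, the neighbour of the carbon it left. The bond C6-H6 breaks and the bond C3-H6 forms. The remaining bonds of the ring are redrawn around this transfer. C3-C4 drops to a single bond, and C4-N2 rises to a double bond, which leaves a formal positive charge on N2. C9-C6 rises to a double bond, the carbonyl bond drops to a single bond, and the oxygen on C9 is drawn with a formal negative charge. C3 now carries four different neighbours and is a stereocentre.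

The saddle point and the minima on both sides of it were optimised at B3LYP-D3(BJ)/def2-SVP in the gas phase; each other level enters as a single point on those structures. Two things are open. By how much does the barrier differ when the energies are taken at another level? And how high is it at each level?

The convention comes before any energy: unless something else is named, an energy here is an electronic energy at B3LYP-D3(BJ)/def2-SVP in the gas phase, and a barrier is counted from the minimum at the reactant end of the path.

The shifts come before the barriers themselves, starting with the level that keeps the basis set. The calculation finds that in electronic energy in the gas phase, the change from B3LYP-D3(BJ)/def2-SVP to B3LYP/def2-SVP//B3LYP-D3(BJ)/def2-SVP moves the barrier, counted from the minimum at the reactant end of the path, by 0.1 kcal/mol, which counts as about the same. For the level with the other functional and the other basis set, in electronic energy in the gas phase, the change from B3LYP-D3(BJ)/def2-SVP to M06-2X/def2-TZVP//B3LYP-D3(BJ)/def2-SVP moves the barrier, counted from the minimum at the reactant end of the path, by 0.8 kcal/mol, which counts as about the same.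

Now the heights of the barrier for this hydrogen transfer, in the same order of levels: with the saddle point and the minima on both sides kept as optimised at B3LYP-D3(BJ)/def2-SVP, the barrier in electronic energy above the minimum at the reactant end of the path in the gas phase comes to 52.9 kcal/mol at B3LYP-D3(BJ)/def2-SVP, 52.8 kcal/mol at B3LYP/def2-SVP and 53.7 kcal/mol at M06-2X/def2-TZVP.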